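`N#Cc1ccc([C:9]([C:4]2=[C:7]([CH3:8])CCC2)=[O:2])cc1>>N#Cc1ccc(/[C:9](=[C:4]2\CCC[C:7]2=[CH2:8])[OH:2])cc1`

`Fc1cccc([C:9]([C:4]2=[C:7]([CH3:8])CCC2)=[O:2])c1>>Fc1cccc(/[C:9](=[C:4]2\CCC[C:7]2=[CH2:8])[OH:2])c1`

The two reactions shown share their class: either one, taken from left to right as drawn, is a [1,5] sigmatropic shift of hydrogen from a methyl group, cis to the carbonyl group, to the oxygen of an enone or enal, giving a dienol.

The 4-cyanophenyl member and the 3-fluorophenyl member have the same named atoms and the same bond changes among them. Each left-hand side is an aryl ketone whose carbonyl carbon is bonded to a cyclopentene ring, and the neighbouring ring carbon bears a methyl group. In the labels, C9 and O2 make up the carbonyl group, a ring double bond joins C4 and C7, and the methyl carbon C8, bonded to C7, carries H8. Each right-hand side has a hydroxyl group made up of O2 and H8 on C9, and C8 is now the methylene end of an exocyclic double bond on C7. The H8-O2 bond is new on the right-hand side, and the H8-C8 bond is gone. C8-C7 and C4-C9 each rise to a double bond; C7-C4 and C9-O2 each drop to a single bond. One group is changed from one member to the other: the aryl ring on C9. In the 4-cyanophenyl member a cyano group stands on the ring carbon opposite the one bonded to C9; in the 3-fluorophenyl member a fluorine atom stands meta to that carbon. The ring is bonded directly to an atom whose bonds change, and its cyano group or fluorine atom stands further off, on the ring. The position is the same on each side: the ring is bonded to C9 as the carbonyl carbon on the left-hand side and as the hydroxyl-bearing carbon on the right-hand side.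

For both members the reaction energy is taken between the reactant and the product, each at its lowest located minimum, right-hand side less left-hand side; gas phase and electronic energy are common to the four reaction energies; two reaction energies within 1.0 kcal/mol of each other are too close to call; otherwise the more negative one is named as the lower; the same structures, those optimised at B3LYP-D3(BJ)/def2-SVP, are used at both levels.

For the reaction energy at B3LYP/def2-SVP the calculation returns 10.5 kcal/mol for the 4-cyanophenyl member and 12.0 kcal/mol for the 3-fluorophenyl member; the two differ by 1.5 kcal/mol, with the 4-cyanophenyl member the lower.

The 4-cyanophenyl member's reaction energy at B3LYP-D3(BJ)/def2-SVP amounts to 10.6 kcal/mol, the 3-fluorophenyl member's to 12.1 kcal/mol, so that the 4-cyanophenyl member lies 1.5 kcal/mol lower.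

Subtracting the 4-cyanophenyl member's reaction energy from the 3-fluorophenyl member's gives the energy of a formal exchange: the 3-fluorophenyl member's reaction forwards, the 4-cyanophenyl member's backwards.

As the level changes, the 4-cyanophenyl member's reaction energy shifts by +0.1 kcal/mol, the 3-fluorophenyl member's by +0.1 kcal/mol: the difference stays at +1.5 kcal/mol, the same to the tenth.

For 148 counted pairs from 120 reactions of the class, the median sizes are 0.3 kcal/mol for the shift of a reaction energy and 0.3 kcal/mol for the change of a difference; in eight pairs out of ten the change stays at 0.9 kcal/mol or less; a lower member is named at B3LYP/def2-SVP in 95 pairs; at B3LYP-D3(BJ)/def2-SVP that member stays lower in 77, gives way in none, and the call is too close in 18; this pair is one of the pairs counted for the class.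

Looking ahead to the next pair of this class, no correction is applied: the difference at B3LYP/def2-SVP is taken over at B3LYP-D3(BJ)/def2-SVP, and eight times out of ten that misses by 0.9 kcal/mol or less; the ranking is kept in 77 of 95 ranked pairs; single reaction energies are shifted no more than differences in this class: 0.3 kcal/mol against 0.3 kcal/mol in the median; the accuracy of either level is not what these counts test.

The rule holds exactly here: the difference is the same to the tenth at both settings; the ranking is the same both times: the 4-cyanophenyl member lies lower at B3LYP/def2-SVP and at B3LYP-D3(BJ)/def2-SVP.

How often such an estimate holds was counted on some computed cases of the class; for further cases it may hold less often.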